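In `COc1ccc(C[S:5][O:2][CH2:1][C:9]#[CH:7])cc1>>COc1ccc(C[S@:5]([CH:7]=[C:9]=[CH2:1])=[O:2])cc1`, the bond to be made is C7-S5 and the bond to be broken is C1-O2. The step drawn here, read from left to right, is a [2,3]-sigmatropic rearrangement of a propargylic sulfenate to an allenyl sulfoxide. The reactant, `[CH:7]#[C:9][CH2:1][O:2][S:5]Cc1ccc(OC)cc1`, is one molecule, and its reacting atoms run in an open chain in the order S5, O2, C1, C9, C7. S5 is divalent as drawn, bonded to O2 and to the benzylic methylene carbon of a para-methoxybenzyl group. O2 links S5 to C1, a methylene carbon bearing two hydrogens. C1 is joined by a single bond to C9, which bears no hydrogen, and C9 is triply bonded to C7, the terminal alkyne carbon, which bears one hydrogen. S5 and C7 stand at the two ends of this chain, and the new bond joins those ends. At the saddle point the reacting atoms S5, O2, C1, C9 and C7 form a ring of five atoms. Three further bonds change their drawn order: C9-C1 rises to a double bond, O2-S5 rises to a double bond, and C7-C9 drops from a triple to a double bond. In the product, `[CH2:1]=[C:9]=[CH:7][S@:5](=[O:2])Cc1ccc(OC)cc1`, S5 bears O2, C7 and the benzylic carbon, and it is drawn as a stereocentre with one configuration. C7, C9 and C1 now make up an allene with C9 at its centre, C1 as a terminal methylene, and C7 bearing S5 and one hydrogen. The para-methoxybenzyl group stands on S5 on both sides of the arrow, and its ring and methoxy group are drawn unchanged. Geometries from B3LYP-D3(BJ)/def2-SVP; on them electronic energies in the gas phase, barriers from the reactant at its lowest located minimum. This step's barrier is 21.0 kcal/mol at B3LYP-D3(BJ)/def2-SVP and 21.7 kcal/mol at ωB97M-V/def2-TZVP: it moves by +0.7 kcal/mol. Among the 65 steps of its class computed alike the median move is +1.4 kcal/mol; between 0.0 kcal/mol and +2.8 kcal/mol lie eight of ten: this step lies inside that span. A next step of this class computed alike: its barrier at B3LYP-D3(BJ)/def2-SVP plus the class's median, give or take 1.4 kcal/mol, is what to expect at ωB97M-V/def2-TZVP: it held in eight of ten or more of these steps. On this step itself 21.0 kcal/mol with the median added gives 22.4 kcal/mol, 0.7 kcal/mol from the 21.7 kcal/mol at ωB97M-V/def2-TZVP: within that allowance; without the median added the miss is 0.7 kcal/mol; this step is one of the 65 steps counted.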